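`FC(F)(F)[C:1]#[N+:8][O-:3].N#CC/[N:2]=[CH:5]/c1ccccc1`

Three groups sit on the reacting atoms of this step: a trifluoromethyl group on C1, a cyanomethyl group on N2 and a phenyl ring on C5, drawn in full as `FC(F)(F)[C:1]#[N+:8][O-:3].N#CC/[N:2]=[CH:5]/c1ccccc1>>N#CC[N:2]1[C:1](C(F)(F)F)=[N:8][O:3][C@@H:5]1c1ccccc1`. The step drawn here, read from left to right, is a 1,3-dipolar cycloaddition of a nitrile oxide to an imine.

The left side holds two molecules. In `FC(F)(F)[C:1]#[N+:8][O-:3]` the carbon C1 is triple-bonded to N8, and N8 carries O3; the drawing puts a formal plus charge on N8 and a formal minus charge on O3. In `N#CC/[N:2]=[CH:5]/c1ccccc1` N2 is double-bonded to C5, which carries one hydrogen beside its phenyl ring, and the cyano group hangs on the methylene attached to N2. The right side holds one molecule, `N#CC[N:2]1[C:1](C(F)(F)F)=[N:8][O:3][C@@H:5]1c1ccccc1`, with a five-membered ring of N2, C1, N8, O3 and C5 and no formal charges. Two bonds are new there: C1-N2 forms, and O3-C5 forms. C1-N8 is drawn as a double bond on this side and as a triple bond on the left, and N2-C5 drops to a single bond. N2 has three single bonds on the product side, to C1, to C5 and to the methylene. N8 has two neighbours, C1 and O3. C5 has four different partners, namely O3, N2, the phenyl ring and its hydrogen, and the drawing gives this centre one defined hand.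

A reaction energy is the difference between the separate, relaxed molecules of the two sides; electronic energies in the gas phase are used throughout; the geometries come from B3LYP-D3(BJ)/def2-SVP and stay the same at both levels. This step's reaction energy reads -39.3 kcal/mol at B3LYP-D3(BJ)/def2-SVP and -33.2 kcal/mol at B3LYP-D3(BJ)/def2-TZVP; the shift is +6.1 kcal/mol. For this class (74 counted steps), the median shift is +5.4 kcal/mol, with eight of ten between +4.2 kcal/mol and +6.8 kcal/mol; among those counted, this step lies inside that span. On a further step of the class, the reaction energy at B3LYP-D3(BJ)/def2-TZVP is estimated as the one at B3LYP-D3(BJ)/def2-SVP plus 5.4 kcal/mol; the margin is 1.4 kcal/mol (how far the span above reaches from its median); the margin tells how well the one level can stand in for the other in this class, not how accurate either is. This step by the rule: -39.3 kcal/mol plus 5.4 kcal/mol comes to -33.9 kcal/mol; at B3LYP-D3(BJ)/def2-TZVP the calculation gives -33.2 kcal/mol, 0.7 kcal/mol away, inside the margin. B3LYP-D3(BJ)/def2-TZVP puts this step's reaction energy too high: on the same geometries ωB97M-V/def2-TZVP gives -45.2 kcal/mol.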